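`[BH3-:3][NH3+:1].CCC[C@@H](C)[CH:2]=[O:8]`

The drawing sets an amine borane beside an aldehyde whose carbonyl carbon C2 carries one hydrogen and stands next to a stereocentre bearing a methyl and a propyl group: `[BH3-:3][NH3+:1].CCC[C@@H](C)[CH:2]=[O:8]>>[BH2:3][NH2:1].CCC[C@@H](C)[CH2:2][OH:8]`. The step drawn here, read from left to right, is a transfer of two hydrogens from an amine borane to a carbonyl group. In `[BH3-:3][NH3+:1]`, B3 and N1 are bonded to each other; B3 carries three hydrogens and a formal negative charge, and N1 carries three hydrogens and a formal positive charge. H3 is one of the hydrogens on B3, and H1 is one of those on N1. In `CCC[C@@H](C)[CH:2]=[O:8]`, C2 is double-bonded to O8. H1 passes from N1 to O8: H1-N1 breaks and H1-O8 forms. H3 passes from B3 to C2: B3-H3 breaks and H3-C2 forms. C2-O8 drops to a single bond. The products are `CCC[C@@H](C)[CH2:2][OH:8]`, an alcohol with two hydrogens on C2 and one on O8, and `[BH2:3][NH2:1]`, with two hydrogens on each of B3 and N1, both atoms neutral as drawn. The geometries are those optimised in the gas phase, and a solvent model enters by single-point energies on them; as its zero a barrier has the separated molecules; every barrier here is an electronic energy at B3LYP-D3(BJ)/def2-SVP. From a conductor-like polarizable continuum model of acetonitrile to the SMD (solvation model based on density) continuum model of acetonitrile this step's barrier goes from 8.7 kcal/mol to 10.1 kcal/mol, a shift of +1.4 kcal/mol with the change of model. With 292 steps of this class counted, the median of the shifts is +1.4 kcal/mol, and +1.1 kcal/mol to +1.6 kcal/mol is the span of eight in ten; this step is one of the counted; it lies within that span. For a further step that belongs to this class, the class's rule gives that step's barrier in the SMD model of acetonitrile as the one in the conductor-like model of acetonitrile plus 1.4 kcal/mol, in most cases within 0.3 kcal/mol, the span's greatest distance from the median; the margin tells how well the one model's barrier can stand in for the other's, nothing on either model's accuracy. For the step at hand, 8.7 kcal/mol plus 1.4 kcal/mol gives 10.1 kcal/mol, the very value computed in the SMD model of acetonitrile, to the tenth; had nothing been added, 1.4 kcal/mol would lie between the two.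

How often such an estimate holds was counted on some computed cases of the class; for further cases it may hold less often.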